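A: Here is the phenoxy member as drawn: `c1ccc(O[C@H:7]([CH2:9][CH:6]=[CH2:1])[CH:5]=[CH2:4])cc1>>c1ccc(O/[CH:7]=[CH:5]/[CH2:4][CH2:1][CH:6]=[CH2:9])cc1`. The oxygen of the phenoxy group sits on C7, and the carbon neighbours of C7 are C5 and C9.

B: And the other member?

A: `Brc1ccc([C@H:7]([CH2:9][CH:6]=[CH2:1])[CH:5]=[CH2:4])cc1>>Brc1ccc(/[CH:7]=[CH:5]/[CH2:4][CH2:1][CH:6]=[CH2:9])cc1`. It has the same six reacting carbons, with the 4-bromophenyl group on C7, joined through a ring carbon.

B: Where does the change sit relative to the reacting atoms?

A: Directly on one of them. C7 is an end of C9-C7, the bond that breaks, while C1-C4 forms in the same step. Around the ring of reacting atoms the sequence runs C1, C4, C5, C7, C9, C6. C7-C5 and C6-C9 rise to double bonds, and C1-C6 and C5-C4 drop to single bonds. In the drawn products, each group stands on the new C7-C5 double bond.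

B: What did the forecaster make of these structures?

A: The forecaster reasoned that C7 would take on partial radical and partial cationic character as C9-C7 stretches. It expected any group that delocalizes this character to bring the barrier down. The 4-bromophenyl ring should spread the odd-electron character through its pi system. The ring should also gain conjugation with the new double bond in the product. The phenoxy oxygen might help by donating a lone pair, but that lone pair would already be shared with its own ring. The forecaster argued that a lone-pair donor would stabilize radical-like character less than a conjugating pi system. The forecaster concluded that the 4-bromophenyl member would have the lower barrier and that the phenoxy member would stand above it by a definite gap. Energies next: the setting, unless another is named: electronic energy, ωB97M-V/def2-TZVP//B3LYP-D3(BJ)/def2-SVP, the gas phase, with a barrier measured from the reactant at its lowest located minimum. On the ordering of the two members, the blind forecast that the 4-bromophenyl member would have the lower barrier holds: the barrier in electronic energy above the reactant at its lowest located minimum at ωB97M-V/def2-TZVP//B3LYP-D3(BJ)/def2-SVP in the gas phase for the phenoxy member, 39.0 kcal/mol, is higher than that for the 4-bromophenyl member, 35.5 kcal/mol. The blind forecast of 2.0 kcal/mol for the gap by which the 4-bromophenyl member would lie below the other, both barriers taken in electronic energy above the reactant at its lowest located minimum at ωB97M-V/def2-TZVP//B3LYP-D3(BJ)/def2-SVP in the gas phase, came out 1.5 kcal/mol too small, which counts as a hit.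

B: How far apart do the two barriers stand?

A: In the calculation, the barrier in electronic energy above the reactant at its lowest located minimum at ωB97M-V/def2-TZVP//B3LYP-D3(BJ)/def2-SVP in the gas phase of the 4-bromophenyl member lies 3.5 kcal/mol below that of the phenoxy member.

B: At the saddle points, what of C9-C7, the bond on the changed carbon?

A: By bond order is meant the Wiberg bond order in the IAO basis, at B3LYP-D3(BJ)/def2-SVP. The two members are about the same in the C9-C7 distance, the share of its change in bond order that C1-C4 has made and the share of its change in bond order that C9-C7 has made, all at the transition state.

B: And C1-C4, the bond that forms?

A: C1-C4 at the transition state of the phenoxy member, 2.15 Å, is shorter than that bond at the transition state of the 4-bromophenyl member, 2.20 Å.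

B: Within each member, how do the two distances stand?

A: C1-C4 at the transition state of the phenoxy member, 2.15 Å, is longer than C9-C7, 2.10 Å, and C1-C4 at the transition state of the 4-bromophenyl member, 2.20 Å, is longer than C9-C7, 2.12 Å.

B: Where does the saddle point sit on the path?

A: The transition state is central in both members.

B: And where does the step end?

A: The reaction energy in electronic energy between the reactant and the product, each at its lowest located minimum at ωB97M-V/def2-TZVP//B3LYP-D3(BJ)/def2-SVP in the gas phase for the 4-bromophenyl member, -3.3 kcal/mol, is lower than that for the phenoxy member, -1.2 kcal/mol.

B: What do the barriers look like at the level used for the geometries?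

A: The barrier in electronic energy above the reactant at its lowest located minimum at B3LYP-D3(BJ)/def2-SVP in the gas phase for the 4-bromophenyl member, 27.9 kcal/mol, is lower than that for the phenoxy member, 31.8 kcal/mol.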